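What could the forecaster see? It saw the structures, the bonds that change, the level and the medium, and it saw no number of the calculation. The reaction as drawn is `COC(=O)[N-:2][N+:8](C)=[CH2:1].C[C:4]#[C:6]c1ccco1>>COC(=O)[N:2]1[N:8](C)[CH2:1][C:6](c2ccco2)=[C:4]1C`. As drawn, from left to right, this step is a 1,3-dipolar cycloaddition of an azomethine imine to an alkyne. Partner A is `[CH2:1]=[N+:8](C)[N-:2]C(=O)OC`, which bears C1, N2 and N8, and partner B is `C[C:4]#[C:6]c1ccco1`, which bears C4 and C6. On the drawing, C1-C6 and N2-C4 are the two bonds that form. C1-N8 drops to a single bond, and the triple bond C6-C4 drops to a double bond. The ester group stands on N2, the furyl ring on C6 and the methyl group on C4. The product ring has five atoms.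

Three things have to be known: how high the barrier stands, how long the forming bonds are at the transition state, and where that point sits on the path. On the first, the forecaster reasoned that the linear alkyne unit would have to bend on the way up. It reasoned that the ester group on N2 would stabilise the dipole and that this stabilisation would cost activation. The forecaster concluded that both costs should weigh on the barrier. For the lengths, the forecaster reasoned that carbon-carbon bonds would form at shorter separations than carbon-nitrogen bonds, which is mistaken as a general rule: carbon-carbon single bonds are normally the longer of the two. It also expected the furyl ring to delocalise whatever character built up at C6. The forecaster therefore expected a shorter distance for C1-C6 than for N2-C4. The forecaster concluded that the transition state would be central because it pictured the C1-C6 distance as already inside the range of a partially formed bond.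

What, then, is the height? The setting, unless another is named: electronic energy, ωB97M-V/def2-TZVP//B3LYP-D3(BJ)/def2-SVP, the gas phase, with a barrier measured from the complex of the two partners. One set of structures, the saddle point and the minima on both sides as optimised at B3LYP-D3(BJ)/def2-SVP, gives a barrier in electronic energy above the complex of the two partners in the gas phase of 10.5 kcal/mol at B3LYP-D3(BJ)/def2-SVP, 10.0 kcal/mol at B3LYP-D3(BJ)/6-31G(d), 13.4 kcal/mol at M06-2X/def2-TZVP, 8.8 kcal/mol at PBE0-D3(BJ)/def2-SVP and 12.1 kcal/mol at ωB97M-V/def2-TZVP. On that height, the blind forecast of 17.5 kcal/mol for the barrier in electronic energy above the complex of the two partners at ωB97M-V/def2-TZVP//B3LYP-D3(BJ)/def2-SVP in the gas phase was 5.4 kcal/mol too high. For the whole step the calculation has a reaction energy of -62.0 kcal/mol at ωB97M-V/def2-TZVP//B3LYP-D3(BJ)/def2-SVP in the gas phase, in electronic energy, between the minima at the two ends of the path.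

What does each partner pay to reach its shape at the saddle point? The electronic distortion energy of partner A at B3LYP-D3(BJ)/def2-SVP in the gas phase, 12.7 kcal/mol, is larger than that of partner B, 10.8 kcal/mol. Against these costs stands an electronic interaction energy of -22.3 kcal/mol between the two distorted partners at the transition state at B3LYP-D3(BJ)/def2-SVP in the gas phase. Which pairing of frontier orbitals offers the narrower gap? The gap from the HOMO of partner A to the LUMO of partner B at B3LYP-D3(BJ)/def2-SVP, 5.5 eV, is larger than the gap from the HOMO of partner B to the LUMO of partner A at B3LYP-D3(BJ)/def2-SVP, 4.3 eV.

Now the geometry. At the methylene end of partner A, the optimised structures have a C1-C6 distance of 1.52 Å at the product end of the path and a C1-C6 distance of 2.27 Å at the transition state. The forecast of 2.22 Å for C1-C6 was 0.05 Å too short, which counts as a hit. At the nitrogen end, the same structures have an N2-C4 distance of 1.42 Å at the product end of the path and an N2-C4 distance of 2.38 Å at the transition state. As to this distance, the forecast of 2.42 Å for N2-C4 was 0.04 Å too long, which counts as a hit.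

Two terms need fixing for what remains: by bond order is meant the Wiberg bond order in the IAO basis, by charge the IAO charge, at B3LYP-D3(BJ)/def2-SVP. Does charge pass between the partners? Partner A has given up 0.04 e of charge at the transition state, and partner B has taken up 0.04 e of charge at the transition state.

How far have the bonds come at that point? The two new bonds show a bond order of 0.28 for C1-C6 at the transition state and a bond order of 0.21 for N2-C4. The old bonds stand at a bond order of 1.45 for C1-N8 and a bond order of 2.38 for C6-C4. C1-C6 stands at 28% of its change in bond order, and N2-C4 stands at 20% of its change in bond order. The two forming bonds have made 24% of their change in bond order on average, with a synchronicity of 0.83 at the transition state. On the place of the saddle point along the path, the blind forecast that the transition state would be central does not hold: the saddle point is early.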